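Which bonds are made and broken in the step `C[C:8]1=[CH:13][CH:11]=[C:12](C(F)(F)F)[CH2:4][CH2:7]1.N#C/[CH:10]=[CH:3]\C#N>>C[c:8]1[cH:13][cH:11][c:12](C(F)(F)F)[cH:4][cH:7]1.N#C[CH2:10][CH2:3]C#N`, and what stands on each side of it? The bonds to be made are H4-C10 and H7-C3, and the bonds to be broken are H4-C4 and C7-H7. The step drawn here, read from left to right, is a transfer of two hydrogens from a dihydroarene to an alkene, drawn as one step. On the left, the dihydroarene `C[C:8]1=[CH:13][CH:11]=[C:12](C(F)(F)F)[CH2:4][CH2:7]1` is a ring of six carbons, which run C8, C13, C11, C12, C4, C7 around the ring. Its two carbon-carbon double bonds are C8-C13 and C11-C12, joined through the single bond C13-C11. C8 carries a methyl group and C12 a trifluoromethyl group. C4 and C7 are neighbouring methylene carbons: C4 is bonded to C12 and carries H4 and a further hydrogen, and C7 is bonded to C8 and carries H7 and a further hydrogen. The alkene `N#C/[CH:10]=[CH:3]\C#N` has the double bond C10-C3, and each of these two carbons bears one hydrogen and one cyano group, with the cyano groups cis as drawn. On the right, `C[c:8]1[cH:13][cH:11][c:12](C(F)(F)F)[cH:4][cH:7]1` is a benzene ring with the methyl group and the trifluoromethyl group para to each other, and C4 and C7 each bear one hydrogen. H4 passes from C4 to C10, and H7 passes from C7 to C3. C10-C3 drops to a single bond. The second product, `N#C[CH2:10][CH2:3]C#N`, is butanedinitrile, an open chain in which C10 and C3 each bear two hydrogens and one cyano group. Both levels are run on one set of geometries, from B3LYP-D3(BJ)/def2-SVP; reaction energies are differences between the separate, relaxed molecules of the two sides; electronic energies in the gas phase are used throughout. This step's reaction energy reads -36.6 kcal/mol at M06-2X/def2-TZVP and -36.2 kcal/mol at ωB97M-V/def2-TZVP; that is a shift of +0.4 kcal/mol. Within the class, over 50 counted steps, the same change of level shifts the reaction energy by +0.6 kcal/mol in the median, by +0.4 kcal/mol to +0.9 kcal/mol in eight of ten; this step, one of those counted, lies at the lower end of that span. As to a further step of the class, its reaction energy at M06-2X/def2-TZVP plus 0.6 kcal/mol stands for the one at ωB97M-V/def2-TZVP, usually to within 0.3 kcal/mol, as far as that span reaches from the median; such a margin covers the move from one level to the other and says nothing of the error left at the second. This step by the rule: -36.6 kcal/mol plus 0.6 kcal/mol comes to -36.0 kcal/mol, where ωB97M-V/def2-TZVP gives -36.2 kcal/mol, 0.2 kcal/mol away, inside the margin; taken over unchanged, the value at M06-2X/def2-TZVP would lie 0.4 kcal/mol from the one at ωB97M-V/def2-TZVP.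

How often such an estimate holds was counted on some computed cases of the class; for further cases it may hold less often.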